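I look at `C[C:8](=O)[N:2](O)[C:1](C)=[CH2:9]>>C[C:8](=O)[CH2:9]/[C:1](C)=[N:2]\O`.

The forecaster thought of a thermal migration of an acyl group, a sigmatropic-type shift. I check that against the drawing. In the reactant C8 is the carbonyl carbon of an acetyl group, and it is bonded to N2. N2 also carries a hydroxyl group and C1. C1 carries a methyl group and a double bond to the terminal C9. In the product C8 is bonded to C9. C9 is a methylene carbon between C8 and C1. The hydroxyl group stays on N2, and each methyl group stays on its carbon. No ring is drawn on either side. So I commit to this reading. N2-C8 breaks. C8-C9 forms. N2-C1 rises to a double bond. C1-C9 drops to a single bond.

The reacting atoms would have to make a cyclic arrangement of four: C8, N2, C1 and C9. The forecaster judged that arrangement geometrically awkward and orbitally unfavourable for a suprafacial path. It reasoned that an acyl group should migrate somewhat better than an alkyl group because the carbonyl carbon could accept electron density. It thought the hydroxyl on N2 would lend the nitrogen lone pair a push. That push was expected to help expel the acyl group. The forecaster judged the product to be the stabler side, since a carbon-nitrogen double bond plus a ketone should outrank the weak nitrogen-acyl link of the reactant. That gain was expected to pull the saddle point toward the reactant side. The forecaster argued that the intrinsic cost of a four-centre shift would keep it in the middle. It pictured the breaking bond stretched beyond its normal length. It pictured the forming bond still long. It expected both partial bonds to have comparable strength. It guessed a value for the barrier and a distance for each of the two bonds. It concluded that the transition state would be central.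

Now the calculation. I go straight to the saddle point. The calculation locates it with a single imaginary frequency of 398i cm-1. What does that mode do? Of the stretching of the two forming and breaking bonds in the imaginary mode, C8-C9 makes up 50%, and of the stretching of the two forming and breaking bonds in the imaginary mode, N2-C8 makes up 50%.

Now N2-C8. The optimised structures give N2-C8 measuring 1.39 Å at the reactant end of the path and then N2-C8 measuring 2.17 Å at the transition state. For this bond, the forecast of 1.88 Å for N2-C8 came out 0.29 Å too short.

I turn to the forming bond, C8-C9. I read C8-C9 measuring 1.54 Å at the product end of the path, and then C8-C9 measuring 2.33 Å at the transition state. The forecast of 2.10 Å for C8-C9 came out 0.23 Å too short.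

I want bond orders and charges next. Here, by bond order is meant the Wiberg bond order in the IAO basis, by charge the IAO charge, at B3LYP-D3(BJ)/def2-SVP. The bonds that form and break show a C8-C9 bond order of 0.24 at the transition state and an N2-C8 bond order of 0.27. The other pair, along N2, C1 and C9, shows an N2-C1 bond order of 1.20 and a C1-C9 bond order of 1.34.

How far has each bond come? C8-C9 stands at 23% of its change in bond order. N2-C8 stands at 77% of its change in bond order. On average the two forming and breaking bonds stand at 50% of their change in bond order. On the look of this saddle point, the blind forecast that the transition state would be central holds: this is a central transition state. At the transition state, C8-C9 is less advanced than N2-C8. As for the timing, along the path N2-C8 changes before C8-C9. The path has a single stage.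

Charges come next, atom by atom, each paired with its starting value. For the nitrogen I set N2 with a charge of 0.00 e at the reactant end of the path beside N2 with a charge of -0.23 e at the transition state. For the migrating carbon I set C8 with a charge of 0.42 e at the reactant end of the path beside C8 with a charge of 0.43 e at the transition state. For the terminal carbon I set C9 with a charge of -0.37 e at the reactant end of the path beside C9 with a charge of -0.40 e at the transition state.

Only the energies remain. Barriers are counted from the minimum at the reactant end of the path; unless something else is named they are given in electronic energy, in the gas phase, at ωB97M-V/def2-TZVP//B3LYP-D3(BJ)/def2-SVP. I take the balance between reactant and product. The calculation arrives at a reaction energy in electronic energy between the minima at the two ends of the path at ωB97M-V/def2-TZVP//B3LYP-D3(BJ)/def2-SVP in the gas phase that comes to -6.8 kcal/mol.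

How high is the saddle point? The barrier in electronic energy above the minimum at the reactant end of the path in the gas phase, always with the saddle point and the minima on both sides as optimised at B3LYP-D3(BJ)/def2-SVP, comes to 60.4 kcal/mol at B3LYP-D3(BJ)/def2-SVP, 61.8 kcal/mol at M06-2X/def2-TZVP and 61.2 kcal/mol at ωB97M-V/def2-TZVP. The blind forecast of 37.0 kcal/mol for the barrier in electronic energy above the minimum at the reactant end of the path at ωB97M-V/def2-TZVP//B3LYP-D3(BJ)/def2-SVP in the gas phase came out 24.2 kcal/mol too low.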